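How far does the barrier of this step depend on the level of theory you pick?

Let us start with the structures, before any energy. Here is the step as drawn: `Fc1ccccc1[C:3]#[N+:1][S-:4].CO[CH:6]=[CH2:5]>>CO[C@@H:6]1[C:3](c2ccccc2F)=[N:1][S:4][CH2:5]1`. On the left, C3 carries a phenyl ring with a fluorine on the ring carbon next to the point of attachment. C3 is triply bonded to N1, and N1 carries S4. N1 bears a formal positive charge and S4 a formal negative one. In the partner, C6 carries a methoxy group and one hydrogen, while C5 is a bare methylene end, double-bonded to C6. The step drawn here, read from left to right, is a 1,3-dipolar cycloaddition of a nitrile sulfide to an alkene.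

On the right you can count a five-membered ring of C3, N1, S4, C5 and C6. Two bonds form: C3-C6 and S4-C5. C6-C5 drops to a single bond, and C3-N1, triple on the left, is a double bond on the right. The methoxy group ends up on C6, the ring neighbour of C3, and C3 keeps the fluorinated phenyl ring.

Now your question. The saddle point and the minima on both sides were optimised at B3LYP-D3(BJ)/def2-SVP in the gas phase. Every other level here is a single point on those geometries: the structures stay put, and only the energy evaluated on them is new. Two things are open. How far does the barrier shift when we leave the geometry's own level? And how high is the saddle point above the separated molecules at each level? What follows is electronic energy at B3LYP-D3(BJ)/def2-SVP in the gas phase wherever nothing else is named, with each barrier counted from the separated molecules.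

Take the shifts one level at a time. In electronic energy in the gas phase, the change from B3LYP-D3(BJ)/def2-SVP to B3LYP-D3(BJ)/6-31G(d)//B3LYP-D3(BJ)/def2-SVP moves the barrier, counted from the separated molecules, by 0.1 kcal/mol, which counts as about the same. Next in line, in electronic energy in the gas phase, the change from B3LYP-D3(BJ)/def2-SVP to B3LYP/6-31G(d)//B3LYP-D3(BJ)/def2-SVP raises the barrier, counted from the separated molecules, by 9.0 kcal/mol. Then, in electronic energy in the gas phase, the change from B3LYP-D3(BJ)/def2-SVP to M06-2X/6-31G(d)//B3LYP-D3(BJ)/def2-SVP raises the barrier, counted from the separated molecules, by 3.6 kcal/mol.

Those were differences. What are the barriers themselves? Keep the same order of levels. The geometry's own level has an 8.3 kcal/mol barrier in electronic energy above the separated molecules at B3LYP-D3(BJ)/def2-SVP in the gas phase. The basis-set swap yields an 8.2 kcal/mol barrier in electronic energy above the separated molecules at B3LYP-D3(BJ)/6-31G(d)//B3LYP-D3(BJ)/def2-SVP in the gas phase. The next single point gives a 17.3 kcal/mol barrier in electronic energy above the separated molecules at B3LYP/6-31G(d)//B3LYP-D3(BJ)/def2-SVP in the gas phase. The last one, in the calculation, carries a 12.0 kcal/mol barrier in electronic energy above the separated molecules at M06-2X/6-31G(d)//B3LYP-D3(BJ)/def2-SVP in the gas phase.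

Now the other end of the step, the ring product against the two starting molecules. What does the reaction energy come to, level by level? The geometry's own level has a reaction energy in electronic energy between the separate, relaxed molecules of the two sides at B3LYP-D3(BJ)/def2-SVP in the gas phase that comes to -38.5 kcal/mol. The basis-set swap yields a reaction energy in electronic energy between the separate, relaxed molecules of the two sides at B3LYP-D3(BJ)/6-31G(d)//B3LYP-D3(BJ)/def2-SVP in the gas phase that comes to -40.5 kcal/mol. The next single point gives a reaction energy in electronic energy between the separate, relaxed molecules of the two sides at B3LYP/6-31G(d)//B3LYP-D3(BJ)/def2-SVP in the gas phase that comes to -32.4 kcal/mol. The last one carries a reaction energy in electronic energy between the separate, relaxed molecules of the two sides at M06-2X/6-31G(d)//B3LYP-D3(BJ)/def2-SVP in the gas phase that comes to -45.4 kcal/mol.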